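`CC(=O)N(C)c1c[c:1]([O:3][CH2:4][CH:9]=[CH2:5])[cH:11][cH:8][cH:2]1`

C1 of the benzene ring carries the ether oxygen O3, and O3 carries the allyl chain of C4, C9 and C5, with the double bond between C9 and C5. Next to C1 sits C11, which bears one hydrogen. The nitrogen with its methyl and acetyl groups sits on the ring carbon para to C11. Drawn as a reaction: `CC(=O)N(C)c1c[c:1]([O:3][CH2:4][CH:9]=[CH2:5])[cH:11][cH:8][cH:2]1>>CC(=O)N(C)C1=C[C:1](=[O:3])[C@H:11]([CH2:5][CH:9]=[CH2:4])[CH:8]=[CH:2]1`. As drawn, from left to right, this step is a Claisen-type [3,3]-sigmatropic rearrangement of an allyl vinyl or allyl aryl ether, sulfide or amine. C11-C5 forms and O3-C4 breaks. C1-O3 rises to a double bond, C4-C9 rises to a double bond, and C9-C5 drops to a single bond. The six atoms O3, C4, C9, C5, C11 and C1 make up the ring at the transition state, and its shape is boat.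

From the structures alone the forecaster reasoned that the ring would pay an extra price for giving up its benzene character. It expected the boat arrangement to push the barrier up further, and it judged that the amide group would do little. The forecaster reasoned that O3-C4 would change earlier than C11-C5, because oxygen would release the allyl fragment readily and the ring carbon would be reluctant to give up its benzene character. It expected a central transition state, since the breaking bond should be well stretched while the forming bond should still be long. It expected a single stage with one transition state and no intermediate.

The setting, unless another is named: electronic energy, B3LYP-D3(BJ)/def2-SVP, the gas phase, with a barrier measured from the minimum at the reactant end of the path. Charges are IAO charges and bond orders are Wiberg bond orders in the IAO basis.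

The two bonds to watch are C11-C5 and O3-C4: 27% into the stretch of the path in which the bonds change, the electronic energy at B3LYP-D3(BJ)/def2-SVP in the gas phase stands at 30.8 kcal/mol above the minimum at the reactant end of the path; C11-C5 is 2.54 Å long (bond order 0.10), O3-C4 is 1.86 Å long (0.60).

How high is the barrier? The calculation arrives at a barrier that comes to 44.7 kcal/mol in electronic energy above the minimum at the reactant end of the path at ωB97M-V/def2-TZVP//B3LYP-D3(BJ)/def2-SVP in the gas phase. Beside it stands a barrier that comes to 37.6 kcal/mol in electronic energy above the minimum at the reactant end of the path at B3LYP-D3(BJ)/def2-SVP in the gas phase. The blind forecast of 35.0 kcal/mol for the barrier in electronic energy above the minimum at the reactant end of the path at B3LYP-D3(BJ)/def2-SVP in the gas phase was 2.6 kcal/mol too low.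

Where does the transition state lie? The transition state is reached at 54% of the stretch of the path in which the bonds change. The blind forecast that the transition state would be central holds: judged by how far the bond changes have come at the transition state, 55% on average (under 40% early, over 60% late), the transition state is central; the per cent of the stretch says where it lies on the way, which is another measure.

Do C11-C5 and O3-C4 change together or one after the other? O3-C4 has made half of its change by 36% of the stretch of the path in which the bonds change, and C11-C5 has made half of its change by 64% of that stretch. At the transition state, C11-C5 is less advanced than O3-C4. The blind forecast that O3-C4 would change before C11-C5 along the path holds: along the path C11-C5 lags behind O3-C4. On the number of stages, the forecast that the path would run in one stage holds: along the path the bonds change in one stage.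

Back to the same two bonds, C11-C5 and O3-C4: 98% into the stretch of the path in which the bonds change, the electronic energy at B3LYP-D3(BJ)/def2-SVP in the gas phase stands at 23.2 kcal/mol above the minimum at the reactant end of the path; C11-C5 is 1.69 Å long (bond order 0.86), O3-C4 is 2.54 Å long (0.03). The point at 98% of that stretch is not the path's end: its energy stands 12.6 kcal/mol above the minimum at the product end of the path. The calculation gives a reaction energy of 10.6 kcal/mol in electronic energy between the minima at the two ends of the path at B3LYP-D3(BJ)/def2-SVP in the gas phase.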